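What barrier does this step have, and how long is the forming bond at the transition state?

In `c1cc(cc(c1N(C)C)O)/C=C/c1cc(nc(n1)OC)/C=C/c1[c:1]c(c(cc1)N(C)C)OC[CH:4]=[CH2:3]>>c1(ccc(N(C)C)c(c1)O)/C=C/c1nc(nc(/C=C/c2ccc(N(C)C)c3[c:1]2[CH2:3][CH:4]CO3)c1)OC`, C1 is the ring carbon that carries the radical. It bears no hydrogen and stands between the carbon bearing the allyl ether oxygen and the carbon bearing the vinyl link to the pyrimidine. The dimethylamino group sits on the ring carbon next to that oxygen-bearing carbon. The oxygen is joined through a methylene group to C4, and C3 is the terminal methylene of the double bond C3-C4. Bond C3-C1 forms, C3-C4 turns into a single bond, and C4 carries the radical in the product.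

The reaction is a six-membered ring closure by an aryl radical onto an allyl group.

The forecaster reasoned that an aryl radical would add readily to an unsubstituted terminal carbon. It thought the cost would lie in the tether. It reasoned that the tether would have to bring C3 over the radical orbital with the alkene pi orbital pointing toward C1. The forecaster concluded that the tether would add to the barrier. The forecaster expected a strongly exothermic step because the new carbon-carbon sigma bond would be much stronger than the pi bond lost. The forecaster concluded that the transition state would be early, with the forming bond long.

The forming bond shows a C3-C1 separation of 2.31 Å in the transition state and a C3-C1 distance of 1.51 Å in the path's last minimum. The blind forecast of 2.30 Å for C3-C1 in the transition state was 0.01 Å too short. The allyl double bond shows C3-C4 at 1.32 Å at the reactant end, a C3-C4 distance of 1.35 Å at the saddle and a C3-C4 distance of 1.49 Å at the path's product end.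

For the energies, the measure is gas-phase electronic energy, from the reactant-side minimum. The neural network potential OrbMol v2 produced both energies and geometries.

For this step the calculation gives a barrier of 4.8 kcal/mol. The blind forecast of 8.0 kcal/mol for the barrier was 3.2 kcal/mol too high. The balance of the step is a reaction energy of -37.5 kcal/mol, from the first minimum to the last. The path started from one initial conformer. The potential was trained to match ωB97M-V in def2-TZVPD.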